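Look at what sits on the reacting atoms in `O=[N+]([O-])c1ccc([S@:2]([CH2:7][CH:1]=[CH2:8])=[O:6])cc1>>O=[N+]([O-])c1ccc([S:2][O:6][CH2:8][CH:1]=[CH2:7])cc1`: on the left, S2 carries an aryl ring, a double bond to O6 and the methylene carbon C7 of an allyl group, and C7 is joined to C1, a carbon with one hydrogen, which is double-bonded to the methylene end C8. The step drawn here, read from left to right, is a [2,3]-sigmatropic rearrangement of an allylic sulfoxide or selenoxide (the Mislow-Evans type). The reactant is an aryl allyl sulfoxide, with S2 drawn as a stereocentre. The aryl ring bears a nitro group para to S2, its nitrogen drawn with a plus charge and one of its oxygens with a minus charge. Both C7 and C8 carry two hydrogens and no other substituent. The product is an allyl sulfenate ester: S2 has two neighbours, the aryl ring and O6, and carries no stereo mark. The new bond on the product side is C8-O6. The bond that is gone is C7-S2. C1-C7 rises to a double bond, which makes C7 the methylene end of the product's alkene. C8-C1 drops to a single bond, and S2-O6 drops to a single bond. At the transition state the reacting atoms S2, O6, C8, C1 and C7 form a ring of five atoms. The comparison is of electronic energies in the gas phase; each reaction energy is taken between the reactant and the product, each at its lowest located minimum; one set of geometries, optimised at B3LYP-D3(BJ)/def2-SVP, serves both levels. From B3LYP-D3(BJ)/def2-SVP to B3LYP-D3(BJ)/def2-TZVP this step's reaction energy goes from -11.6 kcal/mol to -0.2 kcal/mol, a shift of +11.4 kcal/mol. Over 139 counted steps of this class, the median shift is +11.6 kcal/mol and eight of ten fall between +6.5 kcal/mol and +13.0 kcal/mol; among those counted, this step lies inside that span. For a further step in this class, the estimate of the reaction energy at B3LYP-D3(BJ)/def2-TZVP is the value at B3LYP-D3(BJ)/def2-SVP plus 11.6 kcal/mol, with a margin of 5.1 kcal/mol, that span's farthest reach from its median; such a margin covers the move from one level to the other and says nothing of the error left at the second. Applied to this step, the rule turns -11.6 kcal/mol into 0.0 kcal/mol (plus 11.6 kcal/mol); the calculation at B3LYP-D3(BJ)/def2-TZVP has -0.2 kcal/mol, 0.2 kcal/mol away, inside the margin. By experiment, the equilibrium between an allylic sulfoxide and its sulfenate usually lies on the side of the sulfoxide.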